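What did the forecaster have to work with? Two drawn structures, the bonds that change, and the name of the method. The reactant `C=[C:2](C)/[N+:8]([O-:1])=[N:6]/C` was one drawing. The product `C=[C:2](C)[N:6](C)[N:8]=[O:1]` was the other. No geometry and no energy from the calculation was at hand.

What do the drawings say? In the reactant C2, the inner carbon of the propenyl group, is bonded to N8, the nitrogen that carries the oxide O1 and a formal positive charge. N6, the neighbour of N8, carries a methyl group. In the product C2 is bonded to N6, and N8 is left with O1 as a nitroso group. So N6-C2 forms and C2-N8 breaks. At the transition state C2, N8 and N6 make up a ring of three atoms.

How high should the barrier be? The forecaster reasoned that a carbon bridging two adjacent nitrogens would overlap poorly with both. It expected the bonding pattern of the reactant to be disturbed while the nitroso conjugation of the product would still be missing. The forecaster thought that the alkenyl group and the methyl group on C2 could steady a partial positive or radical character on that carbon, but was mistaken about the alkenyl group, since C2 is itself part of the double bond and so is vinylic, not allylic. It also reasoned that the oxide would let N8 take electrons back. On balance a costly shift was expected.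

Where should the saddle point lie, and how long should the two bonds be? The forecaster judged that the product would be about as stable as the reactant or somewhat more so. From this it inferred that the two carbon-nitrogen distances should be roughly balanced, with the breaking bond expected to be slightly the shorter. It guessed a central transition state.

What does the geometry look like? The calculation gives 1.81 Å for N6-C2 and 1.68 Å for C2-N8 at the transition state.

How far has the bonding changed? Here bond orders are Wiberg bond orders in the IAO basis and charges are IAO charges, at B3LYP-D3(BJ)/def2-SVP on the data set's geometries. The calculation gives an N6-C2 bond order of 0.46 at the transition state and a C2-N8 bond order of 0.56. Beside them stands an N8-O1 bond order of 1.47. As shares of the change, N6-C2 stands at 43% of its change in bond order, and C2-N8 stands at 39% of its change in bond order.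

How are the energies counted? In this text barriers are counted from the reactant as the data set optimised it on its own; unless something else is named they are given in electronic energy, in the gas phase, at B3LYP-D3/TZVP. The energies are the RGD1 data set's own, at B3LYP-D3/TZVP; the set assigned the saddle point to this reaction with a trained classifier and reports no path followed from it at a DFT level; bond orders and charges are ours, at B3LYP-D3(BJ)/def2-SVP on the data set's geometries.

How high is the climb? The calculation gives a barrier of 51.8 kcal/mol in electronic energy at B3LYP-D3/TZVP in the gas phase (above the reactant as the data set optimised it on its own).

How do the two sides compare? The calculation gives a reaction energy of -7.8 kcal/mol in electronic energy at B3LYP-D3/TZVP in the gas phase (between the molecules of the two sides, each as the data set optimised it on its own). For the way back it gives a reverse barrier of 59.6 kcal/mol in electronic energy at B3LYP-D3/TZVP in the gas phase (above the product as the data set optimised it on its own).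

Now the verdicts, one by one. On the barrier: the blind forecast of 44.0 kcal/mol for the barrier in electronic energy at B3LYP-D3/TZVP in the gas phase (above the reactant as the data set optimised it on its own) came out 7.8 kcal/mol too low.

On the forming bond: the blind forecast of 2.02 Å for N6-C2 at the transition state came out 0.21 Å too long.

On the breaking bond: the forecast of 1.95 Å for C2-N8 came out 0.27 Å too long.

On the position of the saddle point: the blind forecast that the transition state would be central holds: the saddle point is central.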